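`C(=O)([C@@H:3]1[c:1]2c(CCC1)c(n[nH]2)-c1c(Cl)cccc1)N.O=C1[N:2]([O:6])C(=O)c2ccccc12`

C3-H3 and H3-O6 are the bonds I watch in `C(=O)([C@@H:3]1[c:1]2c(CCC1)c(n[nH]2)-c1c(Cl)cccc1)N.O=C1[N:2]([O:6])C(=O)c2ccccc12>>C([C:3]1CCCc2[c:1]1[nH]nc2-c1ccccc1Cl)(=O)N.O=C1[N:2](C(c2ccccc21)=O)[OH:6]`. C3-H3 breaks. H3-O6 forms. In kind, the step is a hydrogen atom transfer to the phthalimide N-oxyl radical.

Now the neighbours. The substrate has a six-membered ring fused to a five-membered ring with two adjacent nitrogens. A chlorophenyl group sits on the five-membered ring. C3 carries the amide group. It is also bonded to C1, a fusion atom. On the other partner, O6 sits on N2, and N2 lies between two carbonyl groups. On the product side, C3 has no hydrogen, and O6 carries the former H3.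

I note my reference values: C3-H3 measuring 1.09 Å at the reactant end and H3-O6 measuring 0.97 Å at the end of the path. Where does H3 stand between C3 and O6 at the saddle point? The optimised structure has H3-O6 at 1.28 Å and C3-H3 at 1.28 Å in the transition state.

What about C3-C1 and N2-O6, right beside the reacting atoms? I take C3-C1 across the three structures: C3-C1 measuring 1.50 Å at the reactant end, C3-C1 measuring 1.45 Å at the saddle point and C3-C1 measuring 1.40 Å in the path's last minimum. I do the same for N2-O6: N2-O6 measuring 1.25 Å at the reactant end of the path, N2-O6 measuring 1.31 Å in the transition state and N2-O6 measuring 1.36 Å at the path's end.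

Next question: how large is the barrier? I fix the convention: barriers count from the two partners' complex, as gas-phase electronic energy. Behind both geometries and energies stands the neural network potential OrbMol v2. The potential approximates ωB97M-V with def2-TZVPD. A small network taught on similar steps at the potential's target DFT level corrected each electronic energy. The computation yields a 19.6 kcal/mol barrier. Just one starting arrangement and conformer of the partners was followed.

One question remains: where does the step finish? The two products come with a reaction energy of -1.9 kcal/mol, between the minima at either end, the products lying together as one complex. Electronic energies include no zero-point energy, while a hydrogen moves in this step.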